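`C1C2(N(C)CN(C)C2=O)CCN(C1)C(=O)O[C:3]1(CC1)[C@H:4]1[CH2:6][CH2:8][CH2:1][C@H:5]([N:2]1S(=O)(c1ccc(cc1)Cl)=O)[c:7]1cc(cc(c1)F)F`

Next to the moving part sit a sulfonyl group on N2, carrying a chlorophenyl ring, the cyclopropane carbon C3 on C4, holding a carbamate oxygen, and a difluorophenyl ring on C5, joined through C7. The drawing is `C1C2(N(C)CN(C)C2=O)CCN(C1)C(=O)O[C:3]1(CC1)[C@H:4]1[CH2:6][CH2:8][CH2:1][C@H:5]([N:2]1S(=O)(c1ccc(cc1)Cl)=O)[c:7]1cc(cc(c1)F)F`. The moving part is the ring C4-C6-C8-C1-C5-N2, closed by the bond from N2 back to C4. The motion is a piperidine ring leaving its chair. In the chair, C3 on C4 is axial and C7 on C5 is axial. The path starts from this chair, which need not be the lower one. From the chair the ring passes to a twist-boat.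

The forecaster began with the sulfonyl group, reasoning that it flattened N2 and would have driven any equatorial substituent on C4 or C5 into the sulfonyl oxygens and the aryl ring, which accounted for C3 and C7 lying axial on one ring face. The contact between them seemed the main point, for C3 and its carbamate pressed against the difluorophenyl ring, and the chair still held real strain even with that ring turned edge-on. Leaving the chair moved C3 and C7 apart, the forecaster argued, and the released strain offset much of the cost of eclipsing. The torsions around N2 also seemed soft, so the forecaster placed the transition region well below that of an unsubstituted ring, while granting the eclipsing along C6, C8 and C1. In the twist-boat, the forecaster saw the contact between C3 and C7 eased, but new sulfonyl strain and lost attraction between the aryl ring and its neighbours offset part of that gain. The forecaster therefore put the twist-boat only a little above the chair.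

The answer now turns to the calculation. Both geometries and energies come from a neural network potential named OrbMol v2. How far does the ring pucker along the path? The ring's puckering amplitude is 0.51 Å in the chair, 0.49 Å at the top of the barrier and 0.72 Å in the twist-boat. What happens at N2? The sum of the three bond angles at N2 goes from about 355° in the chair to 355° at the top of the barrier and to about 355° in the twist-boat. What does the step cost? Gas-phase electronic energy is meant, measured from the starting form, if nothing else is said. The computation shows a barrier of 8.8 kcal/mol in electronic energy. The path was followed from a single initial conformer. For the barrier in electronic energy the guess came to 7.0 kcal/mol, 1.8 kcal/mol too low. The vibrational analysis yields 9.4 kcal/mol as the free energy of activation at 298 K (Grimme's treatment of low modes). The profile assigns 5.9 kcal/mol in electronic energy for the reverse step. Where does the step end? The second minimum sits 2.9 kcal/mol above the first in electronic energy. The forecast of 1.5 kcal/mol for the end minus the start in electronic energy turned out 1.4 kcal/mol too low. The other chair lies beyond this step and was not calculated. The free energy of the step at 298 K comes to 3.1 kcal/mol. The potential imitates ωB97M-V with def2-TZVPD.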